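In the step `OC[C@@H]1[C@@H](O)[C@@H](O)C[N:3]1Cc1ccc(-n2cccn2)cc1.C[CH2:1][Br:6]>>C[CH2:1][N@@+:3]1(Cc2ccc(-n3cccn3)cc2)C[C@H](O)[C@H](O)[C@H]1CO.[Br-:6]`, how long are N3-C1 and C1-Br6 at the saddle point, and how high does the barrier lie?

As drawn, the step is an SN2 attack on an alkyl halide by a tertiary amine.

The answer begins with the drawn structures. The substrate carries a five-membered ring with one nitrogen, two hydroxyl groups and a hydroxymethyl group. N3 is that ring nitrogen, and it bears three carbons: two in the ring and the benzylic carbon of a benzyl group, whose aromatic ring holds a pyrazole at the para position. C1 is the methylene carbon of the bromoethane, and it carries a methyl group and Br6. In the product N3 bears four carbons as a quaternary ammonium centre, and Br6 is bromide. So N3-C1 forms and C1-Br6 breaks, and the drawn structures show no other bond changing.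

For comparison, the two sides of the step show C1-Br6 measuring 1.95 Å at the reactant end and an N3-C1 distance of 1.52 Å in the path's last minimum. What is the geometry between them? The calculation places N3-C1 at 1.99 Å and C1-Br6 at 2.57 Å in the transition structure, with N3-C1-Br6 at 158° at the saddle.

What are the bond orders in this structure? Here, GFN2-xTB provided charges and Wiberg bond orders. The saddle point carries an N3-C1 bond order of 0.36 at the saddle and a C1-Br6 bond order of 0.50.

Which partner gives electrons? The substrate has given up charge at the transition state, and the bromoethane has taken up charge at the saddle point.

That leaves the height of the barrier. A neural network potential named OrbMol v2 supplied energies and geometries. Throughout, barriers count from the separated molecules, in gas-phase electronic energy, unless noted. The step has a barrier that comes to 27.4 kcal/mol. The path was followed from a single initial conformer. The potential was trained to match ωB97M-V/def2-TZVPD.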